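Question: in the step `CCC(=O)[C:6](=[O:9])[CH2:4][SiH:7](C)C>>CCC(=O)[C:6]([O:9][SiH:7](C)C)=[CH2:4]`, which bonds change, and what barrier does the calculation give for it?

Si7-O9 is the new bond to be made, and Si7-C4 is the bond that breaks. The step drawn here, read from left to right, is a 1,3-shift of a silyl group from carbon to oxygen.

The reactant `CCC(=O)[C:6](=[O:9])[CH2:4][SiH:7](C)C` is an open chain with two carbonyl groups on adjacent carbons. One carbonyl carbon carries an ethyl group and has no bond on the list of changes. The other carbonyl carbon is C6, which carries the oxygen O9 by a double bond and is joined by a single bond to the methylene carbon C4. C4 bears two hydrogens and the silicon atom Si7. Si7 bears one hydrogen and two methyl groups. Silicon and O9 have no bond between them in the reactant: the reacting atoms form the open chain Si7, C4, C6, O9, and the silyl group passes from one end of the unit C4, C6, O9 to the other.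

As Si7-O9 forms and Si7-C4 breaks, C6-O9 drops to a single bond and C4-C6 rises to a double bond. The ethyl ketone end, the methyl groups on silicon and the hydrogen on silicon stay as drawn, and neither molecule contains a ring.

The product `[CH2:4]=[C:6]([O:9][SiH:7](C)C)C(=O)CC` is an isomer of the reactant, a silyl enol ether. New in it are the oxygen bridge between C6 and Si7 and the terminal methylene C4, which now bears two hydrogens and a double bond to C6.

Both barriers are electronic energies in the gas phase, counted from the reactant at its lowest located minimum, on geometries from B3LYP-D3(BJ)/def2-SVP. This step's barrier is 33.9 kcal/mol at M06-2X/def2-TZVP and 33.1 kcal/mol at ωB97M-V/def2-TZVP: it moves by -0.8 kcal/mol. Its class, 118 steps computed alike, has a median of -0.6 kcal/mol for that change, with eight of ten from -0.9 kcal/mol to -0.4 kcal/mol: this step lies inside that span. What to allow for on a next step of this class computed alike: 0.3 kcal/mol around the barrier at M06-2X/def2-TZVP with the class's median added, as in eight of ten or more of these steps. On this step itself 33.9 kcal/mol with the median added gives 33.3 kcal/mol, 0.2 kcal/mol from the 33.1 kcal/mol at ωB97M-V/def2-TZVP: within that allowance; taken as it is, the barrier at M06-2X/def2-TZVP misses that at ωB97M-V/def2-TZVP by 0.8 kcal/mol; this step is one of the 118 steps counted.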